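Which bonds have to be made and broken between the labelled atoms of `CC[C:9]1=[CH:8][CH:6]=[CH:4][C@@H:3]1[B:7](C)C>>CC[C:9]1=[CH:3][C@@H:4]([B:7](C)C)[CH:6]=[CH:8]1`?

The step drawn here, read from left to right, is a [1,5]-sigmatropic shift of a boryl group around a cyclopentadiene ring.

One bond is made and one is broken: B7-C4 forms and B7-C3 breaks. Boron stays bonded to its two methyl groups on both sides of the arrow, and those bonds take no part in the change.

What does the reactant look like around these atoms? It is a cyclopentadiene, a ring of the five carbons C3, C4, C6, C8 and C9. C3 is the saturated ring carbon and a stereocentre as drawn: it bears one hydrogen and the dimethylboryl group, and its ring neighbours are C4 and C9. The two ring double bonds are C4-C6 and C8-C9. C4, C6 and C8 each bear one hydrogen, and C9 bears an ethyl group.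

What happens to the double bonds of the ring? C4-C6 drops to a single bond, and C8-C9 drops to a single bond. C3-C9 rises to a double bond, and C6-C8 rises to a double bond. The ring keeps its five carbons and its two double bonds, now placed on new pairs of atoms.

What is new in the product? C4 is now the saturated ring carbon and the stereocentre, bearing one hydrogen and the boryl group. C3 keeps its hydrogen and now stands between C4 and the ethyl-bearing C9.

Barriers from the reactant at its lowest located minimum, in electronic energy, in the gas phase, on geometries optimised at B3LYP-D3(BJ)/def2-SVP. Between B3LYP-D3(BJ)/def2-SVP and ωB97M-V/def2-TZVP this step's barrier moves by -0.5 kcal/mol: from 3.6 kcal/mol to 3.1 kcal/mol. In its class, 38 steps computed alike, the same change comes to -1.2 kcal/mol in the median and to between -2.2 kcal/mol and -0.5 kcal/mol in eight of ten: this step lies at the upper edge of that span. A next step of this class computed alike: its barrier at B3LYP-D3(BJ)/def2-SVP plus the class's median, give or take 1.0 kcal/mol, is what to expect at ωB97M-V/def2-TZVP: it held in eight of ten or more of these steps. For this step too the sum came within the allowance: 2.4 kcal/mol, 0.7 kcal/mol from its barrier at ωB97M-V/def2-TZVP; without the median added the miss is 0.5 kcal/mol; this step is itself among the 38 steps counted.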